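`C[B:2](C)[O:9][C:8](C1CC1)=[CH2:4].[CH2:3]=[O:6]>>C[B:2](C)[O:6][CH2:3][CH2:4][C:8](C1CC1)=[O:9]`

`C[B:2](C)[O:9][C:8](c1ccc(Br)cc1)=[CH2:4].[CH2:3]=[O:6]>>C[B:2](C)[O:6][CH2:3][CH2:4][C:8](c1ccc(Br)cc1)=[O:9]`

Taken from left to right as drawn, each of the two reactions is an aldol addition of a boron enolate to an aldehyde over a ring of six in which boron passes from the enolate's oxygen to the aldehyde's.

The single change between the two: the group on C8, a cyclopropyl group in the cyclopropyl member and a 4-bromophenyl group in the 4-bromophenyl member. Left-hand side, for each member: two separate molecules. One is the boron enolate, where B2 bears two methyl groups and is bonded to O9, O9 is bonded to C8, and C8 is double-bonded to the methylene end C4. The other is formaldehyde, C3 double-bonded to O6, the same molecule for both members. Right-hand side, for each member: one molecule, a ketone with the atoms in the sequence O9, C8, C4, C3, O6, B2.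

Bond changes, the same for both members. C4-C3 is a new bond. B2-O6 is a new bond. O9-B2 is lost. C4-C8 drops to a single bond, O6-C3 drops to a single bond, and C8-O9 rises to a double bond.

The changed group sits directly on C8 on both sides, so it is attached to an atom whose bonds change: on the left C8 is the enolate carbon bonded to O9, on the right the ketone carbon. In the cyclopropyl member, C8 is bonded to a carbon of a three-membered ring. In the 4-bromophenyl member, C8 is bonded to a carbon of a benzene ring, with the bromine para to that carbon, five bonds from C8.

Either member's reaction energy is a difference between the separate, relaxed molecules of the two sides: right-hand side less left-hand side; neither the kind of energy nor the medium changes: each number is an electronic reaction energy in the gas phase; the same structures, those optimised at B3LYP-D3(BJ)/def2-SVP, are used at both levels; which member has the lower, that is the more negative, reaction energy is said only for differences above 1.0 kcal/mol.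

At B3LYP-D3(BJ)/def2-SVP, -38.7 kcal/mol is computed as the reaction energy of the cyclopropyl member, -37.0 kcal/mol as that of the 4-bromophenyl member: a difference of 1.7 kcal/mol, and the cyclopropyl member lies lower.

The reaction energies at ωB97M-V/def2-TZVP are -37.1 kcal/mol (the cyclopropyl member) and -35.0 kcal/mol (the 4-bromophenyl member); the difference comes to 2.1 kcal/mol, and the lower value belongs to the cyclopropyl member.

The difference, the 4-bromophenyl member's reaction energy less the cyclopropyl member's, is what a formal exchange would cost or give: the 4-bromophenyl member's reaction forwards together with the cyclopropyl member's backwards.

On going from B3LYP-D3(BJ)/def2-SVP to ωB97M-V/def2-TZVP the reaction energy of the cyclopropyl member shifts by +1.6 kcal/mol, the one of the 4-bromophenyl member by +2.0 kcal/mol; the difference between the two changes by 0.4 kcal/mol, from +1.7 kcal/mol to +2.1 kcal/mol.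

In this class, where 43 pairs of 38 reactions are counted, the median sizes are 1.4 kcal/mol for the shift of a reaction energy and 0.3 kcal/mol for the change of a difference; in eight pairs out of ten the change stays at 0.8 kcal/mol or less; for the 29 pairs that can be ranked at B3LYP-D3(BJ)/def2-SVP, the ranking at ωB97M-V/def2-TZVP is the same in 27, reversed in none and too close to call in 2; this pair is one of the pairs counted for the class.

In the case of one more pair from this class, the difference at ωB97M-V/def2-TZVP can be put equal to the one at B3LYP-D3(BJ)/def2-SVP, a rule that is off by 0.8 kcal/mol or less eight times out of ten; of the 29 ranked pairs the ranking survives in 27; one reaction energy alone shifts by 1.4 kcal/mol in the median, at least double the 0.3 kcal/mol of a difference; the accuracy of either level is not what these counts test.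

This pair: a change of 0.4 kcal/mol in the difference, within the 0.8 kcal/mol that covers eight pairs in ten; the cyclopropyl member stays the lower member, at B3LYP-D3(BJ)/def2-SVP and at ωB97M-V/def2-TZVP.

How often such an estimate holds was counted on some computed cases of the class; for further cases it may hold less often.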